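On the board stands `O(C)c1ccc(cc1)CCc1c([c:1](ccc1Cl)[O-:8])Cl.[Br:9][CH2:2]C=C>>c1c(CCc2c(cc[c:1](c2Cl)[O:8][CH2:2]C=C)Cl)ccc(OC)c1.[Br-:9]`, and the bonds we have to deal with are O8-C2, a new bond that forms, and C2-Br9, which breaks. The step is an SN2 attack on an alkyl halide by an aryloxide. Let us read what surrounds those atoms, taking our time. O8 is drawn as an anion on C1 of a ring. One ring neighbour of C1 bears a chlorine and the other bears a hydrogen. C2 is a methylene carbon, with Br9 on one side and a vinyl group on the other. The second ring, with its methoxy group, is joined through a two-carbon bridge to the ring bearing O8.

We now have questions for the saddle point. How long is O8-C2 there, how long is C2-Br9, and how straight is the line through O8, C2 and Br9? For scale, we write down C2-Br9 measuring 1.98 Å at the path's start and O8-C2 measuring 1.43 Å at the end of the path. The transition state has lengths of 2.09 Å for O8-C2 and 2.46 Å for C2-Br9 at the saddle point, with O8-C2-Br9 at 165° in the transition structure.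

Lengths are one measure of a bond, and bond orders are another. For what comes next, bond orders (Wiberg) and charges were computed with GFN2-xTB. What do the two reacting bonds look like in those terms? The saddle point shows an O8-C2 bond order of 0.27 at the saddle point and a C2-Br9 bond order of 0.49. And what about C1-O8, the bond from the ring to the attacking oxygen? The same structure carries a C1-O8 bond order of 1.36.

Which of the two molecules gives electrons to the other? In the calculation, the substrate has given up charge at the transition state, and the allyl bromide has taken up charge at the saddle point.

That leaves the height of the step. One note for the board: gas-phase free energy (1 atm, 298 K, low modes treated after Grimme) is meant, counted from the two partners' complex, except where stated. OrbMol v2 (a neural network potential) provided both energies and geometries. How high is it, then? The calculation yields a barrier of 14.8 kcal/mol. The barrier comes from a single initial conformer. The potential stands in for ωB97M-V with def2-TZVPD.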